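`C[CH2:9][OH:7].FC(F)(F)[C:8](c1ccncc1)=[O:6]>>C[CH:9]=[O:7].FC(F)(F)[C@@H:8](c1ccncc1)[OH:6]`

`C[CH2:9][OH:7].FC(F)(F)[C:8](C1OCCO1)=[O:6]>>C[CH:9]=[O:7].FC(F)(F)[C@H:8](C1OCCO1)[OH:6]`

As drawn, from left to right, either reaction is an uncatalysed transfer of two hydrogens from an alcohol to a carbonyl group.

Common to the 4-pyridyl member and the 1,3-dioxolan-2-yl member are the alcohol, ethanol, the trifluoromethyl group on the carbonyl carbon C8, and the bonds drawn as forming and breaking. In each reaction ethanol gives up two hydrogens: H7, bonded to its oxygen O7, and H9, bonded to C9, the carbon that carries O7 and the methyl group. The partner in each case is a ketone whose carbonyl group consists of C8 and O6. The bonds H9-C9 and O7-H7 break, and the bonds H9-C8 and H7-O6 form. C9-O7 rises to a double bond, and C8-O6 drops to a single bond.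

The one group that differs is the second substituent on C8, so it sits directly on an atom that gains a bond. The 4-pyridyl member carries a six-membered ring of five carbons and one nitrogen, joined to the ketone through the carbon opposite the nitrogen. The 1,3-dioxolan-2-yl member carries a saturated five-membered ring of three carbons and two oxygens, joined through the carbon between the two oxygens. No bond of either ring forms or breaks.

The products are acetaldehyde, from ethanol, and a secondary alcohol. In that alcohol C8 bears the former H9, the hydroxyl oxygen O6 with the former H7, the trifluoromethyl group and the ring of its member.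

A barrier means, for both members, the height above the separated molecules; every barrier below is an electronic energy in the gas phase; a gap is called only where it is larger than 1.0 kcal/mol; the energies at both levels rest on the geometries optimised at B3LYP-D3(BJ)/def2-SVP.

The 4-pyridyl member's barrier stands at 24.2 kcal/mol and the 1,3-dioxolan-2-yl member's at 18.9 kcal/mol at M06-2X/def2-TZVP: the two lie 5.3 kcal/mol apart, and the 1,3-dioxolan-2-yl member has the lower barrier.

At ωB97M-V/def2-TZVP one finds a barrier of 25.0 kcal/mol for the 4-pyridyl member and of 20.1 kcal/mol for the 1,3-dioxolan-2-yl member; between the two lies a gap of 4.9 kcal/mol, the 1,3-dioxolan-2-yl member being the lower.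

Between M06-2X/def2-TZVP and ωB97M-V/def2-TZVP the two barriers move by +0.8 kcal/mol (the 4-pyridyl member) and +1.2 kcal/mol (the 1,3-dioxolan-2-yl member); the 1,3-dioxolan-2-yl member's barrier less the 4-pyridyl member's makes a gap of -5.3 kcal/mol before the change and of -4.9 kcal/mol after, a move of 0.4 kcal/mol.

Taking the counted pairs of the class together, 250 pairs of 226 reactions, a barrier's move has a median size of 1.3 kcal/mol, a gap's move one of 0.2 kcal/mol, and eight of ten gaps move by no more than 0.3 kcal/mol; 124 of the pairs have a gap that is called at M06-2X/def2-TZVP: at ωB97M-V/def2-TZVP the order is kept in 112 of these, turned round in none and too close to call in 12; this pair is one of those counted.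

If a further pair of this class is in question, carry the gap over from M06-2X/def2-TZVP to ωB97M-V/def2-TZVP unchanged and allow 0.3 kcal/mol, which covers eight cases of ten; against a gap's 0.2 kcal/mol, a barrier's own median move is 1.3 kcal/mol: twice as much or more; what is counted is what the change of level does to a pair's gap, not the error of either level.

Here the gap moves by 0.4 kcal/mol, which is beyond the allowance of 0.3 kcal/mol; and the order stands: the lower barrier is the 1,3-dioxolan-2-yl member's at M06-2X/def2-TZVP and at ωB97M-V/def2-TZVP.

How often such an estimate holds was counted on some computed cases of the class; for further cases it may hold less often.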